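What do the frontier orbitals of the two molecules offer? Partner A is `FC(F)[C:8]#[N+:2][S-:3]`, which bears N2, S3 and C8, and partner B is `CO/[CH:6]=[CH:5]/C=O`, which bears C5 and C6. For partner A the calculation places the HOMO of partner A at -6.7 eV at B3LYP-D3(BJ)/def2-SVP and the LUMO of partner A at -1.5 eV at B3LYP-D3(BJ)/def2-SVP. Partner B has the HOMO of partner B at -6.7 eV at B3LYP-D3(BJ)/def2-SVP and the LUMO of partner B at -1.3 eV at B3LYP-D3(BJ)/def2-SVP. Which partner gives electrons to the other? Pairing each HOMO with the opposite LUMO, the gap from the HOMO of partner A to the LUMO of partner B at B3LYP-D3(BJ)/def2-SVP, 5.3 eV, and the gap from the HOMO of partner B to the LUMO of partner A at B3LYP-D3(BJ)/def2-SVP, 5.2 eV, are about the same.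

The step as drawn is `FC(F)[C:8]#[N+:2][S-:3].CO/[CH:6]=[CH:5]/C=O>>CO[C@@H:6]1[S:3][N:2]=[C:8](C(F)F)[C@H:5]1C=O`. The step drawn here, read from left to right, is a 1,3-dipolar cycloaddition of a nitrile sulfide to an alkene.

What has to change? In partner A, C8 carries the difluoromethyl group and is triple-bonded to N2, which carries S3. In partner B, C5 and C6 share the double bond; C6 bears the methoxy group and C5 the formyl group. Two bonds form, C8-C5 and S3-C6. C8-N2 drops to a double bond, and C5-C6 drops to a single bond. The product holds a five-membered ring. By bond order is meant the Wiberg bond order in the IAO basis, by charge the IAO charge, at B3LYP-D3(BJ)/def2-SVP. How far have these changes gone at the saddle point?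

The optimised structure at the saddle point has 2.14 Å for C8-C5 and 2.86 Å for S3-C6 at the transition state. The path closes with C8-C5 at 1.52 Å at the product end of the path and S3-C6 at 1.88 Å. How much of each new bond exists in bond order? C8-C5 has covered 32% of the way to its product bond order at the transition state, and S3-C6 has covered 24% of the way to its product bond order. The old multiple bonds stand at a C8-N2 bond order of 2.19 and a C5-C6 bond order of 1.41. Where does the saddle point lie between the two ends? The two forming bonds have made 28% of their change in bond order on average, and the saddle point is early. How many stages does the path take? Along the path the bonds change in one stage.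

Which way has charge moved by this point? Partner B has given up 0.07 e of charge at the transition state, and partner A has taken up 0.07 e of charge at the transition state.

What does it cost to bend each partner into this shape? Unless something else is named, an energy here is an electronic energy at ωB97M-V/def2-TZVP on geometries from B3LYP-D3(BJ)/def2-SVP in the gas phase, and a barrier is counted from the separated molecules. The electronic distortion energy of partner B at B3LYP-D3(BJ)/def2-SVP in the gas phase, 7.7 kcal/mol, is smaller than that of partner A, 15.6 kcal/mol. Set against that stands an electronic interaction energy of -23.9 kcal/mol between the two distorted partners at the transition state at B3LYP-D3(BJ)/def2-SVP in the gas phase.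

How high is the step, then? The calculation arrives at a barrier of 4.0 kcal/mol in electronic energy above the separated molecules at ωB97M-V/def2-TZVP//B3LYP-D3(BJ)/def2-SVP in the gas phase. And where does it end? The path ends at a reaction energy of -51.5 kcal/mol in electronic energy between the separate, relaxed molecules of the two sides at ωB97M-V/def2-TZVP//B3LYP-D3(BJ)/def2-SVP in the gas phase.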